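Notes to self on the alkynyl shift in `C#CC(C)(N)CC=O`. Start from the drawing with labels: `C#[C:7][C:8](C)(C[CH:2]=[O:3])[NH2:6]`. C8 is a quaternary carbon. It carries the ethynyl group through C7, a methyl group, the amino nitrogen N6 with H6 on it, and a methylene group that leads on to the aldehyde carbon C2 with its oxygen O3. The product is `[H]/[N:6]=[C:8](\C)C[CH:2]([OH:3])[C:7]#C`. Now the ethynyl group sits on C2, O3 carries the former H6, and C8 is double-bonded to N6 as an imine.

Bookkeeping of the bonds, read off the two drawings. C2-C7 forms and O3-H6 forms. C8-C7 breaks and N6-H6 breaks. C8-N6 rises to a double bond, and C2-O3 drops to a single bond. The carbon chain from C8 through the methylene group to C2 stays as it is. The reacting atoms form a ring of six atoms at the transition state.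

So two things travel: a carbon group from C8 to C2, and a hydrogen from N6 to O3. What does the climb cost? Convention before the energies: what follows is electronic energy at ωB97M-V/def2-TZVP on geometries from B3LYP-D3(BJ)/def2-SVP in the gas phase wherever nothing else is named, with each barrier counted from the minimum at the reactant end of the path. For this reaction the calculation finds a 52.9 kcal/mol barrier in electronic energy above the minimum at the reactant end of the path at ωB97M-V/def2-TZVP//B3LYP-D3(BJ)/def2-SVP in the gas phase. Between the two ends of the path it comes to a reaction energy of 1.9 kcal/mol in electronic energy between the minima at the two ends of the path at ωB97M-V/def2-TZVP//B3LYP-D3(BJ)/def2-SVP in the gas phase.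

How near does one get to that barrier with nothing but the related reactions at hand? What makes them related, and how many are counted?

What makes these reactions one class: C2-C7 and O3-H6 form, C8-C7 and N6-H6 break, and C8-N6 and C2-O3 change their bond order; one reactant molecule; the RGD1 data set, computed anew at B3LYP-D3(BJ)/def2-SVP. Nothing else is shared by rule. The numbers of the class are counted over 47 of the reactions of this class from the RGD1 data set that we have computed anew, each with a path of our own that joins its two ends.

The anchor is a median barrier of the class of 69.4 kcal/mol in electronic energy above the minimum at the reactant end of the path. Applied to the present case, the class card's estimate of 69.5 kcal/mol for the barrier in electronic energy above the minimum at the reactant end of the path at ωB97M-V/def2-TZVP//B3LYP-D3(BJ)/def2-SVP in the gas phase, made without this reaction, came out 16.6 kcal/mol too high. How good is this kind of estimate over the whole set? The test by leaving out gives a mean absolute error of 12.1 kcal/mol for the card's own estimate of the barrier in electronic energy (the median of the other members), each member left out in turn. As a count, for 13% of the members the left-out estimate lies within two kcal/mol of the calculated barrier.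

Now the geometry of the saddle point, asked the same way, bond by bond. For the new carbon-carbon bond, the class card's estimate of 1.97 Å for C2-C7 at the transition state, made without this reaction, came out 0.09 Å too short; the optimised structure has C2-C7 measuring 2.06 Å at the transition state. For the carbon-carbon bond that is given up, the class card's estimate of 2.39 Å for C8-C7 at the transition state, made without this reaction, came out 0.06 Å too long, and the computed saddle point has C8-C7 measuring 2.33 Å at the transition state. For the hydrogen's arrival at oxygen, the class card's estimate of 1.57 Å for O3-H6 at the transition state, made without this reaction, came out 0.16 Å too short, against O3-H6 measuring 1.73 Å at the transition state. For its departure from nitrogen, the class card's estimate of 1.08 Å for N6-H6 at the transition state, made without this reaction, came out 0.03 Å too long, against N6-H6 measuring 1.05 Å at the transition state. The spread of that bond over the set runs from a 10th-percentile N6-H6 length of 1.05 Å at the transition states of the class to a 90th-percentile N6-H6 length of 1.46 Å.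

Which of the two travellers has moved further at the top? A note on the yardstick: bond orders are Wiberg bond orders in the IAO basis, at B3LYP-D3(BJ)/def2-SVP. Within the carbon shift, at the transition state, C8-C7 is further along than C2-C7. Carbon against hydrogen: at the transition state, O3-H6 is less advanced than C2-C7. Within the hydrogen transfer, at the transition state, N6-H6 and O3-H6 are about equally far along. And where on the path does the saddle point lie? By the calculation, this is an early transition state.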